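`CC[C:9]#[N+:5][O-:4].O=C1C=CC(=O)[CH:3]=[C:7]1Br`

The bonds change within a ring of five atoms: C9, N5 and O4 from one molecule, C7 and C3 from the other. The three-atom partner is `CC[C:9]#[N+:5][O-:4]`, in which an ethyl group sits on C9, N5 carries a formal positive charge and O4 a formal negative one. The two-atom partner is `O=C1C=CC(=O)[CH:3]=[C:7]1Br`, a six-membered ring with two carbonyl groups. C3 bears a hydrogen atom and C7 bears the bromine atom, and each of them stands next to a carbonyl carbon.

What has to happen is read from the product, `CC[C:9]1=[N:5][O:4][C@:7]2(Br)C(=O)C=CC(=O)[C@H:3]12`. C9-C3 forms and O4-C7 forms, so two bonds form and a new ring is fused to the old one. C9-N5 drops to a double bond, and C3-C7 drops to a single bond. The two ends of the three-atom unit are different elements. The two carbons that receive them carry different substituents.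

Three questions are open. Where on the path does the transition state lie? How high is it? Do the two new bonds change together or one after the other?

Two conventions come before any number. On the energies: unless something else is named, an energy here is an electronic energy at B3LYP-D3(BJ)/def2-SVP in the gas phase, and a barrier is counted from the complex of the two partners. On the bonds: the bond orders are of Wiberg's kind, in the IAO basis.

Where is the top of the path, and how do the two contacts stand there? The things to look at are the carbon-carbon distance and the oxygen-carbon distance, each with its bond order. In the calculation, at 34% of the stretch of the path in which the bonds change the electronic energy at B3LYP-D3(BJ)/def2-SVP in the gas phase is 14.2 kcal/mol above the complex of the two partners, with C9-C3 at 2.08 Å (bond order 0.36), O4-C7 at 2.33 Å (0.21).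

How high is the climb? From that point the computed profile has a 14.2 kcal/mol barrier in electronic energy above the complex of the two partners at B3LYP-D3(BJ)/def2-SVP in the gas phase. A second energy evaluation on the same geometries yields a 16.5 kcal/mol barrier in electronic energy above the complex of the two partners at ωB97M-V/def2-TZVP//B3LYP-D3(BJ)/def2-SVP in the gas phase.

What does the molecule look like beyond the top? Here the energy is to be read against the complex, and the two bond orders against each other. On the product side, at 76% of the stretch of the path in which the bonds change the electronic energy at B3LYP-D3(BJ)/def2-SVP in the gas phase is 5.5 kcal/mol below the complex of the two partners, with C9-C3 at 1.58 Å (bond order 0.89), O4-C7 at 1.87 Å (0.62).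

There remains the question of sequence for the two new bonds. Followed from the reactant end to the product end, along the path C9-C3 changes before O4-C7.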